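I start from the drawing: `CO[C:3](=[CH2:2])[O:7][CH2:6][C:5](c1ccccc1F)=[CH2:8]>>CO[C:3]([CH2:2][CH2:8][C:5](c1ccccc1F)=[CH2:6])=[O:7]`. C3 carries a methoxy group and is double-bonded to the methylene C2. O7 links C3 to the methylene C6. C5 carries a phenyl ring with fluorine ortho to the point of attachment, and it is double-bonded to the methylene C8. On the right, C3 is the carbon of a methyl ester, and C6 is now the methylene doubly bonded to C5.

I commit to the bond changes. C2-C8 forms. O7-C6 breaks. C3-O7 rises to a double bond, and so does C6-C5. C2-C3 drops to a single bond, and so does C5-C8.

As drawn, from left to right, this step is a Claisen-type [3,3]-sigmatropic rearrangement of an allyl vinyl or allyl aryl ether, sulfide or amine.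

How high should the climb be? The forecaster reasoned that the methoxy group on C3 should make C2 more nucleophilic. The forecaster expected a barrier below that of the unsubstituted parent. It reasoned that the absence of a catalyst should still keep the step beyond room-temperature reach. The forecaster thought the fluorophenyl group should change little, since it stays conjugated on both sides. It judged the ortho fluorine to be too remote to matter much.

And the overall energy? The forecaster reasoned that turning an enol ether into an ester should be strongly favorable. It expected the adjacent methoxy oxygen to stabilize the new carbonyl. The forecaster assumed the aryl conjugation would be conserved, so no extra gain or loss should arise there.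

I need an energy now. The setting, unless another is named: electronic energy, ωB97M-V/def2-TZVP//B3LYP-D3(BJ)/def2-SVP, the gas phase, with a barrier measured from the reactant at its lowest located minimum.

The calculation gives a barrier of 23.0 kcal/mol in electronic energy above the reactant at its lowest located minimum at ωB97M-V/def2-TZVP//B3LYP-D3(BJ)/def2-SVP in the gas phase. The blind forecast of 27.0 kcal/mol for the barrier in electronic energy above the reactant at its lowest located minimum at ωB97M-V/def2-TZVP//B3LYP-D3(BJ)/def2-SVP in the gas phase turned out 4.0 kcal/mol too high.

I move through the kinds of energy. With the zero-point term in, I write down a barrier of 21.6 kcal/mol in electronic energy with zero-point energy above the reactant at its lowest located minimum at ωB97M-V/def2-TZVP//B3LYP-D3(BJ)/def2-SVP in the gas phase. Enthalpy comes next, and I note a barrier of 21.4 kcal/mol in enthalpy above the reactant at its lowest located minimum at ωB97M-V/def2-TZVP//B3LYP-D3(BJ)/def2-SVP in the gas phase. For free energy, I take a barrier of 22.7 kcal/mol in free energy (harmonic, 1 atm) above the reactant at its lowest located minimum at ωB97M-V/def2-TZVP//B3LYP-D3(BJ)/def2-SVP in the gas phase. The barrier, counted from the reactant at its lowest located minimum, moves by 0.3 kcal/mol when free energy (harmonic, 1 atm) takes the place of electronic energy at B3LYP-D3(BJ)/def2-SVP in the gas phase: the two values count as about the same.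

Low modes after Grimme means that each vibration's entropy is placed between that of a harmonic oscillator and that of a free rotor, closer to the rotor the softer the vibration, while zero-point energy and enthalpy stay harmonic. With that treatment, I note a barrier of 22.0 kcal/mol in free energy (low modes after Grimme, 1 atm) above the reactant at its lowest located minimum at ωB97M-V/def2-TZVP//B3LYP-D3(BJ)/def2-SVP in the gas phase.

Now the standard state. The harmonic treatment gives a barrier of 22.7 kcal/mol in free energy (harmonic, 1 M) above the reactant at its lowest located minimum at ωB97M-V/def2-TZVP//B3LYP-D3(BJ)/def2-SVP in the gas phase. The Grimme treatment gives a barrier of 22.0 kcal/mol in free energy (low modes after Grimme, 1 M) above the reactant at its lowest located minimum at ωB97M-V/def2-TZVP//B3LYP-D3(BJ)/def2-SVP in the gas phase.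

I go back to electronic energy and change the level. Keeping the structures of the saddle point and of the minima on both sides as B3LYP-D3(BJ)/def2-SVP gave them, the barrier in electronic energy above the reactant at its lowest located minimum in the gas phase is 18.7 kcal/mol at B3LYP-D3(BJ)/def2-SVP, 17.6 kcal/mol at B3LYP-D3(BJ)/def2-TZVP, 23.0 kcal/mol at M06-2X/6-31G(d), 19.7 kcal/mol at PBE0-D3(BJ)/def2-TZVP and 23.0 kcal/mol at ωB97M-V/def2-TZVP.

I take the gaps one at a time. Staying with one functional, with B3LYP-D3(BJ)/def2-SVP as the reference, B3LYP-D3(BJ)/def2-TZVP//B3LYP-D3(BJ)/def2-SVP gives a barrier, counted from the reactant at its lowest located minimum, that is 1.1 kcal/mol lower, in electronic energy in the gas phase. Turning to another functional and basis, with B3LYP-D3(BJ)/def2-SVP as the reference, M06-2X/6-31G(d)//B3LYP-D3(BJ)/def2-SVP gives a barrier, counted from the reactant at its lowest located minimum, that is 4.3 kcal/mol higher, in electronic energy in the gas phase. For the third comparison, with B3LYP-D3(BJ)/def2-SVP as the reference, PBE0-D3(BJ)/def2-TZVP//B3LYP-D3(BJ)/def2-SVP moves the barrier, counted from the reactant at its lowest located minimum, by no more than 1.0 kcal/mol, in electronic energy in the gas phase: the two values count as about the same.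

Where does the step lead?

I note a reaction energy that comes to -39.2 kcal/mol in electronic energy between the minima at the two ends of the path at B3LYP-D3(BJ)/def2-SVP in the gas phase.

I also note a reaction energy that comes to -40.7 kcal/mol in electronic energy between the minima at the two ends of the path at ωB97M-V/def2-TZVP//B3LYP-D3(BJ)/def2-SVP in the gas phase.

I commit to a reaction energy that comes to -37.3 kcal/mol in electronic energy between the reactant and the product, each at its lowest located minimum at ωB97M-V/def2-TZVP//B3LYP-D3(BJ)/def2-SVP in the gas phase.

The blind forecast of -26.0 kcal/mol for the reaction energy in electronic energy between the reactant and the product, each at its lowest located minimum at ωB97M-V/def2-TZVP//B3LYP-D3(BJ)/def2-SVP in the gas phase turned out 11.3 kcal/mol too high.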